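Start with what hangs on the reacting carbons in `O=[C:6]=[CH:1]Cl.C[C:9]1=[CH:3]C1>>C[C@:9]12C[C@H:3]1[C@H:1](Cl)[C:6]2=O`: one chlorine and one hydrogen on C1, the oxygen on C6, a methyl group on C9, one hydrogen on C3. The step drawn here, read from left to right, is a [2+2] cycloaddition of a ketene with an alkene to a cyclobutanone. The ketene `O=[C:6]=[CH:1]Cl` has both of its double bonds on C6, one to C1 and one to oxygen. The alkene `C[C:9]1=[CH:3]C1` is a three-membered ring, with C9 and C3 joined by the double bond and a methylene group bridging them. Two new bonds, C1-C3 and C6-C9, close a four-membered ring. C1-C6 drops to a single bond, and C9-C3 drops to a single bond as well. In the product `C[C@:9]12C[C@H:3]1[C@H:1](Cl)[C:6]2=O`, the four-membered ring and the three-membered ring share C9-C3, C9 is bonded to four carbons, and stereocentres are drawn at C9, C3 and C1. One level serves throughout, B3LYP-D3(BJ)/def2-SVP, and the energies are electronic; a solvent model enters by single points alone, on the geometries optimised in the gas phase; a barrier is counted from the separated molecules. This step's barrier stands at 8.7 kcal/mol in the gas phase and at 6.1 kcal/mol in a conductor-like polarizable continuum model of acetonitrile: the change of medium shifts the barrier by -2.6 kcal/mol. Taking the 72 counted steps of the class together, this change of medium moves the barrier by -3.5 kcal/mol in the median; -5.8 kcal/mol to -1.8 kcal/mol covers eight of ten steps; this step, itself counted, lies within that span. When a further step of the class is taken up, to get the barrier in the conductor-like model of acetonitrile, take 3.5 kcal/mol off the one in the gas phase, plus or minus 2.3 kcal/mol (so far does the span reach from its median); that margin is on the change of medium alone; more than half of the median shift is margin here (2.3 kcal/mol of 3.5 kcal/mol): the direction carries to a further step, the size much less so. For the step at hand, 8.7 kcal/mol less 3.5 kcal/mol gives 5.2 kcal/mol, beside 6.1 kcal/mol computed in the conductor-like model of acetonitrile, and that leaves 0.9 kcal/mol, inside the margin; the barrier in the gas phase, left as it is, lies 2.6 kcal/mol from the value computed in the conductor-like model of acetonitrile. This step's gas-phase barrier is better taken from ωB97M-V/def2-TZVP, which on the same geometries gives 15.8 kcal/mol.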